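At the reactant end of the path the molecule is an open chain, and the reaction as drawn reads `COc1ccccc1[C:1]#[N+:7][CH-:3]/[CH:2]=[CH:6]/C>>COc1ccccc1[C:1]1=[N:7][CH:3]=[CH:2][C@H:6]1C`. The step drawn here, read from left to right, is a 1,5-electrocyclisation of a C-vinyl nitrile ylide. The reactant carries a benzene ring with a methoxy group on the ring carbon next to the one bonded to C1. C1 is joined by a triple bond to N7, which bears a formal positive charge. N7 is bonded to C3, which bears a formal negative charge and one hydrogen. C3 is joined by a single bond to C2, and C2 by a double bond to C6, which carries the methyl group. C2 and C6 each hold one hydrogen. The chain therefore runs through five atoms in the sequence C1, N7, C3, C2, C6, and its two ends, C1 and C6, are unbonded.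

The product, `COc1ccccc1[C:1]1=[N:7][CH:3]=[CH:2][C@H:6]1C`, is drawn as a ring of five atoms with no formal charges. One bond forms, C1-C6, and it closes that ring. In the same step C3-C2 rises to a double bond and C2-C6 drops to a single bond. C1-N7, drawn triple in the reactant, is drawn double in the product, and C3-N7 is drawn single on both sides. C1 keeps the aryl ring, while C6 holds the methyl group and one hydrogen and is a stereocentre in the drawn product.

Here the level is B3LYP-D3(BJ)/def2-SVP in the gas phase, energies are told in electronic energy and a barrier is measured from the minimum at the reactant end of the path, save where something else is named. The bond orders are of Wiberg's kind, in the IAO basis and the charges are IAO charges. The atoms to watch along the path are the two chain ends. For the pair C1 and C6, 26% into the stretch of the path in which the bonds change, the electronic energy at B3LYP-D3(BJ)/def2-SVP in the gas phase stands at 12.4 kcal/mol above the minimum at the reactant end of the path; C1-C6 is 2.53 Å long (bond order 0.23).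

Where does the transition state lie? The transition state comes at 37% of the stretch of the path in which the bonds change. How high does it stand? The calculation gives a 13.0 kcal/mol barrier in electronic energy above the minimum at the reactant end of the path at B3LYP-D3(BJ)/def2-SVP in the gas phase. Beside it stands a 9.5 kcal/mol barrier in electronic energy above the minimum at the reactant end of the path at ωB97M-V/def2-TZVP//B3LYP-D3(BJ)/def2-SVP in the gas phase. How far has the bond change come at that saddle point? Judged by how far the bond change has come at the transition state, 26% (under 40% early, over 60% late), the transition state is early; the per cent of the stretch says where it lies on the way, which is another measure. The path has a single stage.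

At what point of the stretch is the new bond between C1 and C6 half changed? C1-C6 is half changed at 54% of the stretch of the path in which the bonds change. For the same pair of atoms, 98% into the stretch of the path in which the bonds change, the electronic energy at B3LYP-D3(BJ)/def2-SVP in the gas phase stands at 14.0 kcal/mol below the minimum at the reactant end of the path; C1-C6 is 1.63 Å long (bond order 0.94). From the point at 98% of that stretch the energy has 24.8 kcal/mol yet to fall to the minimum at the product end of the path. The step as a whole has a reaction energy of -38.8 kcal/mol in electronic energy between the minima at the two ends of the path at B3LYP-D3(BJ)/def2-SVP in the gas phase. This step's reaction energy is better taken from ωB97M-V/def2-TZVP, which on the same geometries gives -48.0 kcal/mol.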